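The question is which bonds change in the step `C[C@H]1C[C@:1]2(C)[N:9]=[CH:8][C@H:6]1[N:7]=[N:5]2>>C[C@H]1C[C:1](C)=[N:9][CH:8]=[CH:6]1.[N:7]#[N:5]`, how they change along the path and how high the barrier is.

C1 carries a methyl group and is bonded to N5, N9 and a ring methylene carbon. C6 carries a hydrogen and is bonded to N7, C8 and the ring carbon that bears the second methyl group. N5 and N7 are joined by a double bond and bridge C1 and C6 across a six-membered ring, and that ring also holds the double bond C8-N9. Two bonds break, C1-N5 and N7-C6, and N5 and N7 leave as dinitrogen, `N#N`. C1-N9 rises to a double bond, C6-C8 rises to a double bond and C8-N9 drops to a single bond. The ring that remains is `CC1=NC=C[C@@H](C)C1`.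

The step drawn here, read from left to right, is a retro-Diels-Alder loss of dinitrogen from the bicyclic adduct of an azine and an alkene.

The forecaster reasoned that loosening C1-N5 would leave electron deficiency at a tertiary centre stabilised by the lone pair on N9. Cleaving N7-C6 would give a less substituted centre at C6 with only allylic-type overlap to help it. The forecaster concluded that C1-N5 should lengthen ahead of N7-C6. Both bonds were expected to break through a single transition state in one stage. The forecaster argued that both bonds would have to stretch before N5-N7 gained triple-bond character, so the transition state should be central. It reasoned that a concerted fragmentation should cost less than full homolysis.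

Turning to the calculation, what follows is electronic energy at B3LYP-D3(BJ)/def2-SVP in the gas phase wherever nothing else is named, with each barrier counted from the minimum at the reactant end of the path. Bond orders are Wiberg bond orders in the IAO basis and charges are IAO charges.

Where does the transition state lie? The transition state comes at 27% of the stretch of the path in which the bonds change. The bonds to watch are C1-N5 and N7-C6: at 26% of the stretch of the path in which the bonds change the electronic energy at B3LYP-D3(BJ)/def2-SVP in the gas phase is 7.5 kcal/mol above the minimum at the reactant end of the path, with C1-N5 at 1.81 Å (bond order 0.58), N7-C6 at 1.82 Å (0.59). At the transition state, C1-N5 and N7-C6 are about equally far along. As for its character, the blind forecast that the transition state would be central does not hold: the two breaking bonds have made 39% of their change in bond order at the transition state, on average: by that measure (under 40% early, over 60% late) it is early; where it lies on the way, in per cent of the stretch, is another measure.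

Do C1-N5 and N7-C6 change together or one after the other? The blind forecast that C1-N5 would change before N7-C6 along the path does not hold: along the path C1-N5 and N7-C6 change together. C1-N5 reaches half of its change at 34% of the stretch of the path in which the bonds change, and N7-C6 reaches half of its change at 34% of that stretch. The blind forecast that the path would run in one stage holds: the path has a single stage.

How high is the climb? The calculation gives a barrier of 11.2 kcal/mol in electronic energy above the minimum at the reactant end of the path at ωB97M-V/def2-TZVP//B3LYP-D3(BJ)/def2-SVP in the gas phase, beside a barrier of 7.5 kcal/mol in electronic energy above the minimum at the reactant end of the path at B3LYP-D3(BJ)/def2-SVP in the gas phase. The blind forecast of 32.0 kcal/mol for the barrier in electronic energy above the minimum at the reactant end of the path at B3LYP-D3(BJ)/def2-SVP in the gas phase was 24.5 kcal/mol too high.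

On the descent the bonds to look at are again C1-N5 and N7-C6: at 96% of the stretch of the path in which the bonds change the electronic energy at B3LYP-D3(BJ)/def2-SVP in the gas phase is 20.2 kcal/mol below the minimum at the reactant end of the path, with C1-N5 at 2.45 Å (bond order 0.05), N7-C6 at 2.52 Å (0.05). At 96% of that stretch the path is not yet at its end: the energy there lies 14.0 kcal/mol above the minimum at the product end of the path. The step has a reaction energy in electronic energy between the minima at the two ends of the path at B3LYP-D3(BJ)/def2-SVP in the gas phase that comes to -34.2 kcal/mol.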